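A: The forecaster could see the structures, the bonds that change, the level, the medium and what was asked. It could see no number from the calculation, neither an energy nor a distance.

B: Show me what it had on the page.

A: The step as drawn: `Cc1ccc(/[CH:3]=[CH:9]/[CH2:6][O:7][C:1](C)=[NH:8])cc1>>Cc1ccc([C@@H:3]([NH:8][C:1](C)=[O:7])[CH:9]=[CH2:6])cc1`

B: And its class?

A: The step drawn here, read from left to right, is a [3,3]-sigmatropic rearrangement of an allylic imidate to an amide (the Overman type).

B: Walk me round the atoms.

A: C3 is the benzylic carbon: it carries the tolyl ring and a double bond to C9. C6 is a methylene group bonded to C9 and to O7. O7 is joined to C1, which bears a methyl group and a double bond to N8, and N8 carries a hydrogen.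

B: And on the right of the arrow?

A: N8 is bonded to C3, which keeps its hydrogen and the tolyl ring, and C9 and C6 make up a vinyl group. N8-C3 forms and O7-C6 breaks. C1-O7 rises to a double bond and N8-C1 drops to a single bond. C6-C9 rises to a double bond and C9-C3 drops to a single bond. Six atoms take part, in the sequence O7, C1, N8, C3, C9, C6.

B: What did the forecaster make of the tolyl ring on C3?

A: The forecaster reasoned that positive character building at C3 would spread into that ring. It expected this to favour a transition state in which the bond at C6 would be broken further than the bond at C3 would be formed.

B: What would that mean for the distances?

A: The breaking bond O7-C6 should be the shorter of the two at the saddle point, and the forming bond N8-C3 should be the longer.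

B: And the position along the path?

A: The forecaster judged the changes around the ring to be roughly balanced. It concluded that the transition state would be central, neither early nor late.

B: How did it arrive at a height?

A: The forecaster assumed that imidate rearrangements without catalysis would need heating. It guessed a figure for the chair path with the aryl group on C3 from that.

B: Start with the saddle point, then.

A: The calculation locates it with a single imaginary frequency of 429i cm-1, and the path has a single stage. The reacting atoms form a ring of six atoms, in the chair shape. Of the stretching of the two forming and breaking bonds in the imaginary mode, O7-C6 makes up 57%.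

B: What about the bond that forms?

A: The calculation has an N8-C3 distance of 1.47 Å at the product end of the path and an N8-C3 distance of 2.19 Å at the transition state. The forecast of 2.28 Å for N8-C3 was 0.09 Å too long, which counts as a hit.

B: And the bond that breaks?

A: Here the optimised structures give an O7-C6 distance of 1.44 Å at the reactant end of the path and an O7-C6 distance of 2.00 Å at the transition state. The forecast of 2.02 Å for O7-C6 was 0.02 Å too long, which counts as a hit.

B: What do the electrons do at that point?

A: The bond orders are of Wiberg's kind, in the IAO basis and the charges are IAO charges, at B3LYP-D3(BJ)/def2-SVP. The optimised structure has an N8-C3 bond order of 0.31 at the transition state and an O7-C6 bond order of 0.35. Around C1 stand a C1-O7 bond order of 1.38 and an N8-C1 bond order of 1.51. Around C9 stand a C6-C9 bond order of 1.47 and a C9-C3 bond order of 1.41. For the charges, the calculation sets O7 with a charge of -0.34 e at the reactant end of the path beside O7 with a charge of -0.46 e at the transition state. It pairs N8 with a charge of -0.52 e at the reactant end of the path with N8 with a charge of -0.48 e at the transition state.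

B: How far has each of the two bonds come?

A: N8-C3 stands at 32% of its change in bond order, and O7-C6 stands at 61% of its change in bond order. On average the two forming and breaking bonds stand at 47% of their change in bond order, and the structure has a synchronicity of 0.69 at the transition state. The blind forecast that the transition state would be central holds: the saddle point is central.

B: Now the energies. Where does the step end?

A: Unless something else is named, an energy here is a free energy (harmonic, 1 M) at B3LYP-D3(BJ)/def2-TZVP on geometries from B3LYP-D3(BJ)/def2-SVP in the gas phase and a barrier is counted from the minimum at the reactant end of the path. The step as a whole comes out with a -12.7 kcal/mol reaction energy at B3LYP-D3(BJ)/def2-TZVP//B3LYP-D3(BJ)/def2-SVP in the gas phase, in free energy (harmonic, 1 M), between the minima at the two ends of the path.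

B: What does a continuum medium do to the climb?

A: Going from the gas phase to a conductor-like polarizable continuum model of acetonitrile at B3LYP-D3(BJ)/def2-SVP, in electronic energy, lowers the barrier, counted from the reactant at its lowest located minimum, by 2.8 kcal/mol. Likewise, going from the gas phase to a conductor-like polarizable continuum model of toluene at B3LYP-D3(BJ)/def2-SVP, in electronic energy, lowers the barrier, counted from the reactant at its lowest located minimum, by 1.4 kcal/mol.

B: And the barrier across the levels?

A: One set of structures, the saddle point and the minima on both sides as optimised at B3LYP-D3(BJ)/def2-SVP, gives a barrier in free energy (harmonic, 1 M) above the minimum at the reactant end of the path in the gas phase of 35.1 kcal/mol at B3LYP-D3(BJ)/def2-SVP, 38.7 kcal/mol at PBE0-D3(BJ)/def2-SVP, 39.5 kcal/mol at ωB97M-V/def2-TZVP, 39.0 kcal/mol at ωB97X-D/6-311+G(d,p) and 33.2 kcal/mol at B3LYP-D3(BJ)/def2-TZVP. The blind forecast of 27.0 kcal/mol for the barrier in free energy (harmonic, 1 M) above the minimum at the reactant end of the path at B3LYP-D3(BJ)/def2-TZVP//B3LYP-D3(BJ)/def2-SVP in the gas phase was 6.2 kcal/mol too low.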